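A: How high is the barrier in this cobalt step?

B: Start with the drawing, a cobalt hydride carrying the vinyl group of an adenosine-like nucleoside, `[CoH:4]<-1(<-[CH:3]([C@]2(O)[C@@H](O[C@@H]([C@H]2O)CO)n2cnc3c(N)ncnc32)=[CH2:1]1)(<-[P:5](c1ccccc1)(c1ccccc1)c1ccccc1)(<-[C-]#[O+])<-[C-]#[O+]>>[Co:4](<-[C-]#[O+])([C@@H:3]([C@@]1(O)[C@H](O)[C@H](O[C@H]1n1cnc2c(ncnc21)N)CO)[CH3:1])(<-[C-]#[O+])<-[P:5](c1ccccc1)(c1ccccc1)c1ccccc1`. Both geometries and energies were produced by the neural network potential OrbMol v2; OrbMol v2 approximates ωB97M-V/def2-TZVPD, and a small network trained at this level on similar steps corrected geometries and energies alike.

A: What kind of step is this?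

B: The drawing shows an insertion of an alkene into a cobalt-hydrogen bond that gives the branched alkyl.

A: What sits on the metal?

B: In the starting complex Co4 holds triphenylphosphine and two carbon monoxide ligands. Co4 also holds H4, and it holds the alkene side-on through C1 and C3. C1 is the terminal methylene carbon. C3 joins a five-membered sugar ring at a carbon that also bears a hydroxyl group. Adenine sits on the next ring carbon, and another ring carbon carries a hydroxymethyl group.

A: Which atoms move?

B: C1-H4 forms, and Co4-H4 and Co4-C1 pass into an agostic contact. C3 keeps its bond to Co4 and becomes the alkyl carbon, with the sugar ring on it, while C1 ends as a methyl group.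

A: What does the end of the drawing leave open?

B: It is not drawn, but at the end H4 and C1 are still held by Co4, an agostic contact.

A: How does the alkene lie before anything happens?

B: At the start the alkene is already lined up with the bond from Co4 to H4.

A: And where is the phosphine?

B: At the start P5 stands beside H4 on Co4, and at the end it still stands beside H4.

A: Were other ligand arrangements tried?

B: One arrangement of the ligands was computed.

A: Which spin state applies?

B: The complex was treated as a singlet throughout.

A: What about the rest of the nucleoside, with its hydroxyl groups and adenine?

B: No other reactive group of the molecule was tested.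

A: Now the shape. What happens to the bonds that break?

B: Co4-H4 is 1.47 Å at the outset, 1.49 Å at the top and 1.72 Å at the finish. Co4-C1 is 2.13 Å at the top, against 2.20 Å at the outset and 2.19 Å at the finish.

A: And the bonds that stay or form?

B: C3-C1 is 1.36 Å at the outset, 1.40 Å at the top and 1.49 Å at the finish. C1-H4 passes from 1.66 Å at the top to 1.17 Å at the finish. Co4-C3 moves from 2.08 Å at the top to 1.96 Å at the finish. Co4-P5 runs from 2.20 Å through 2.21 Å at the top to 2.26 Å.

A: How does the hydrogen sit between its two partners?

B: The angle Co4-H4-C1 is 85° at the top.

A: Then the energies, and my first question.

B: Counting starts at the first minimum, with gas-phase electronic energy. The step has a barrier that comes to 2.1 kcal/mol and a return barrier of 8.4 kcal/mol. The path began from one initial conformer. The end lies 6.3 kcal/mol below the start.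

A: What must a reader keep in mind with these figures?

B: Electronic energies contain no zero-point energy, and a hydrogen moves in this step. One barrier of the step, forward or back, lies near the method's error. Which carbon ends on cobalt was set by the drawing and not found by the calculation.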